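The step drawn as `[CH2:5]=[S+:1][O-:7].Fc1cc(F)cc([C:4]#[CH:6])c1>>Fc1cc(F)cc([C:4]2=[CH:6][O:7][S:1][CH2:5]2)c1` has its reacting atoms in plain view. In the sulfine, C5 is a methylene end bonded to S1, which carries a formal positive charge, and S1 is bonded to O7, which carries a formal negative charge. In the alkyne, C4 bears a phenyl ring with two fluorine atoms, and C6 bears a hydrogen.

As drawn, from left to right, this step is a 1,3-dipolar cycloaddition of a sulfine (a thiocarbonyl oxide) to an alkyne.

On the right-hand side, C5-C4 and O7-C6 are new bonds, and a ring of five atoms closes through C4, C6, O7, S1 and C5. C5-S1 drops to a single bond. C4-C6, drawn triple on the left, is drawn double in the ring.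

How high is the saddle point between these two sides? Which number is meant when one speaks of its barrier, and how far does that number move when the method for the energy or the surrounding medium changes?

A convention comes first: barriers are counted from the separated molecules; unless something else is named they are given in electronic energy, in the gas phase, at ωB97M-V/def2-TZVP//B3LYP-D3(BJ)/def2-SVP. For this step the calculation arrives at a barrier in electronic energy above the separated molecules at ωB97M-V/def2-TZVP//B3LYP-D3(BJ)/def2-SVP in the gas phase that comes to 23.1 kcal/mol.

The geometries already in hand can be given their energies again by other methods, and the structures stay as they are. Side by side, the barrier in electronic energy above the separated molecules in the gas phase, always with the saddle point and the minima on both sides as optimised at B3LYP-D3(BJ)/def2-SVP, comes to 12.9 kcal/mol at B3LYP-D3(BJ)/def2-SVP, 12.9 kcal/mol at B3LYP-D3(BJ)/6-31G(d), 23.2 kcal/mol at M06-2X/def2-TZVP, 17.6 kcal/mol at ωB97X-D/def2-SVP and 23.1 kcal/mol at ωB97M-V/def2-TZVP.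

Each of these methods can then be held against the one that produced the geometries. How far does each move the figure? In the first of three comparisons, going from B3LYP-D3(BJ)/def2-SVP to B3LYP-D3(BJ)/6-31G(d)//B3LYP-D3(BJ)/def2-SVP, in electronic energy in the gas phase, moves the barrier, counted from the separated molecules, by 0.0 kcal/mol, which counts as about the same. In the second, going from B3LYP-D3(BJ)/def2-SVP to M06-2X/def2-TZVP//B3LYP-D3(BJ)/def2-SVP, in electronic energy in the gas phase, raises the barrier, counted from the separated molecules, by 10.3 kcal/mol. In the third, going from B3LYP-D3(BJ)/def2-SVP to ωB97X-D/def2-SVP//B3LYP-D3(BJ)/def2-SVP, in electronic energy in the gas phase, raises the barrier, counted from the separated molecules, by 4.6 kcal/mol.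

One further question concerns the surroundings: what happens to the figure once a continuum of solvent is placed around the molecules? The calculation treats this in four ways. Taking them in turn, going from the gas phase to a conductor-like polarizable continuum model of acetonitrile at B3LYP-D3(BJ)/def2-SVP, in electronic energy, raises the barrier, counted from the separated molecules, by 2.8 kcal/mol. Next, going from the gas phase to the SMD (solvation model based on density) continuum model of acetonitrile at B3LYP-D3(BJ)/def2-SVP, in electronic energy, raises the barrier, counted from the separated molecules, by 1.6 kcal/mol. Then going from the gas phase to a conductor-like polarizable continuum model of toluene at B3LYP-D3(BJ)/def2-SVP, in electronic energy, raises the barrier, counted from the separated molecules, by 1.5 kcal/mol. Lastly, going from the gas phase to the SMD (solvation model based on density) continuum model of toluene at B3LYP-D3(BJ)/def2-SVP, in electronic energy, moves the barrier, counted from the separated molecules, by 0.7 kcal/mol, which counts as about the same.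

Where does the step lead, once the ring has closed?

The step ends with a reaction energy in electronic energy between the minima at the two ends of the path at B3LYP-D3(BJ)/def2-SVP in the gas phase that comes to -59.1 kcal/mol.

It also has a reaction energy in electronic energy between the minima at the two ends of the path at ωB97M-V/def2-TZVP//B3LYP-D3(BJ)/def2-SVP in the gas phase that comes to -48.1 kcal/mol.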